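`[CH2:9]=[O+:6][O-:3].COC(=O)[C:7](NC(C)=O)=[CH2:8]`

Look for C9-C7 and O3-C8, the two bonds you have to make, in the reaction as drawn: `[CH2:9]=[O+:6][O-:3].COC(=O)[C:7](NC(C)=O)=[CH2:8]>>COC(=O)[C@@:7]1(NC(C)=O)[CH2:9][O:6][O:3][CH2:8]1`. The step drawn here, read from left to right, is a 1,3-dipolar cycloaddition of a carbonyl oxide to an alkene.

What has to give way? No bond comes apart entirely: C9-O6 drops to a single bond, and C7-C8 drops to a single bond. What are the two molecules on the left? The carbonyl oxide has a methylene carbon, C9, double-bonded to O6; O6 bears the formal plus charge and is joined to O3, which bears the formal minus charge. Its partner is an alkene with the double bond C7-C8. C8 is a methylene end, and C7 carries a methoxycarbonyl group and an acetylamino group, the latter attached through its nitrogen. What stands on the right? You have one neutral molecule, with a saturated five-membered ring holding two neighbouring oxygen atoms. Walk round it from C7: C9, O6, O3, C8, and back to C7. Neither oxygen has a formal charge there. C7 has four neighbours on this side: C8, C9, the carbon of the methoxycarbonyl group and the nitrogen of the acetylamino group.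

Electronic energies in the gas phase are used throughout; by reaction energy is meant the difference between the separate, relaxed molecules of the two sides; one set of geometries, optimised at B3LYP-D3(BJ)/def2-SVP, serves both levels. This step's reaction energy is -57.5 kcal/mol at B3LYP-D3(BJ)/def2-SVP and -62.7 kcal/mol at ωB97M-V/def2-TZVP; the shift is -5.2 kcal/mol. Within the class, over 241 counted steps, the same change of level shifts the reaction energy by -4.2 kcal/mol in the median, by -5.1 kcal/mol to -3.0 kcal/mol in eight of ten; among those counted, this step lies under that span. On a further step of the class, its reaction energy at B3LYP-D3(BJ)/def2-SVP less 4.2 kcal/mol stands for the one at ωB97M-V/def2-TZVP, allowing 1.2 kcal/mol (how far the span above reaches from its median); the margin tells how well the one level can stand in for the other in this class, not how accurate either is. For this step the rule yields -57.5 kcal/mol less 4.2 kcal/mol, that is -61.7 kcal/mol; at ωB97M-V/def2-TZVP the calculation gives -62.7 kcal/mol, 1.0 kcal/mol away, inside the margin; since the margin is the span's longer side, a step beyond the end nearer the median can still lie inside it.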